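In the labelled reaction `C[C@H:7]1[S:3][CH:5]=[C:9]1c1ccc(C(F)(F)F)cc1>>C/[CH:7]=[C:9](\c1ccc(C(F)(F)F)cc1)[CH:5]=[S:3]`, the one bond that has to break is S3-C7, and no new bond joins two atoms that are apart in the reactant. The step drawn here, read from left to right, is a four-electron ring opening of a 2H-thiete. The reactant `C[C@H:7]1[S:3][CH:5]=[C:9]1c1ccc(C(F)(F)F)cc1` is a four-membered ring of one sulfur atom and three carbon atoms, in which S3 is bonded to C5 and C7, and C5 and C9 share the double bond. C7 is a saturated stereocentre that carries a methyl group and one hydrogen. C5 carries one hydrogen. C9 carries a phenyl group with a trifluoromethyl group in the para position. The product `C/[CH:7]=[C:9](/[CH:5]=[S:3])c1ccc(C(F)(F)F)cc1` is an open chain, a thioaldehyde whose carbon C5 is attached to the alkene carbon C9. With S3-C7 gone, S3 is bonded to C5 alone, and S3-C5 rises to a double bond. C5-C9 drops to a single bond. C9-C7 rises to a double bond. C7 is now an alkene carbon with its methyl group and its hydrogen, and the stereocentre of the reactant is gone. Across C9-C7 the product is drawn with the methyl group cis to the substituted phenyl group and trans to C5. A solvent model enters by single points alone, on the geometries optimised in the gas phase; every barrier here is an electronic energy at B3LYP-D3(BJ)/def2-SVP; each barrier stands above the reactant at its lowest located minimum. For this step the calculation gives a barrier of 22.5 kcal/mol in the gas phase and of 22.0 kcal/mol in a conductor-like polarizable continuum model of toluene: the change of medium shifts the barrier by -0.5 kcal/mol. Looking at all 106 counted steps of this class, a median shift of -0.6 kcal/mol is found, and a span of -1.1 kcal/mol to -0.1 kcal/mol for eight of ten; this step is one of the counted; it lies within that span. Where a further step of this class comes in, the barrier in the gas phase less 0.6 kcal/mol serves as the estimate of the one in the conductor-like model of toluene, plus or minus 0.5 kcal/mol, the span's greatest distance from the median; that margin is on the change of medium alone; more than half of the median shift is margin here (0.5 kcal/mol of 0.6 kcal/mol): the direction carries to a further step, the size much less so. This step's barrier by the rule is 22.5 kcal/mol less 0.6 kcal/mol, which is 21.9 kcal/mol; the calculation in the conductor-like model of toluene gives 22.0 kcal/mol, so that 0.1 kcal/mol lies between the two, inside the margin; without the 0.6 kcal/mol of the rule the gap is 0.5 kcal/mol.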